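`C[C:4](C)(O)[C:6](=O)[OH:5]`

A: Start with what both reactions share. In each, an acid group on C4 gives off carbon dioxide: O5-H5 breaks, C4-C6 breaks, C4-H5 forms and C6-O5 rises to a double bond. C4 carries two methyl groups in both, and in both the reacting atoms form a ring of four atoms at the transition state.

B: And what differs?

A: One group on C4. The hydroxy member starts from `C[C:4](C)(O)[C:6](=O)[OH:5]` and gives `CC(C)O`; the hydrogen member starts from `CC(C)C(=O)O` and gives `CCC`.

B: The change stands directly on an atom that gains one bond and loses another. What happens to the barrier? And what happens to C4-H5, the new bond at that very atom?

A: Barrier now. The level is ωB97M-V/def2-TZVP//B3LYP-D3(BJ)/def2-SVP in the gas phase and the energies are given in electronic energy, unless something else is named; a barrier is counted from the minimum at the reactant end of the path. In the calculation, from the hydrogen member to the hydroxy member the barrier in electronic energy above the minimum at the reactant end of the path at ωB97M-V/def2-TZVP//B3LYP-D3(BJ)/def2-SVP in the gas phase goes up by 1.3 kcal/mol, from 71.9 kcal/mol to 73.2 kcal/mol.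

B: Now the transition states, one at a time. What do the three distances look like?

A: The hydroxy member shows C4-H5 at 1.44 Å and O5-H5 at 1.31 Å and C4-C6 at 1.92 Å at the transition state of the hydroxy member. The hydrogen member shows C4-H5 at 1.38 Å and O5-H5 at 1.29 Å and C4-C6 at 1.92 Å at the transition state of the hydrogen member.

B: Set side by side, what about C4-H5, the bond the change leads us to ask about?

A: In the optimised structures, C4-H5 at the transition state of the hydrogen member, 1.38 Å, is shorter than that bond at the transition state of the hydroxy member, 1.44 Å.

B: And the remaining bonds? How far has each one come?

A: One convention for that question: the bond orders are of Wiberg's kind, in the IAO basis, at B3LYP-D3(BJ)/def2-SVP. On those terms, the two members are about the same in the O5-H5 distance, the C4-C6 distance, the share of its change in bond order that C4-H5 has made, the share of its change in bond order that O5-H5 has made and the share of its change in bond order that C4-C6 has made, all at the transition state.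

B: Within each member, which of the two bonds to hydrogen has come further?

A: O5-H5 is further along than C4-H5 at the transition state of the hydroxy member, and O5-H5 is further along than C4-H5 at the transition state of the hydrogen member.

B: Where on the path does the saddle point stand?

A: The transition state is central in both members.

B: Then the far end of the path, with carbon dioxide gone. Where does each reaction finish?

A: As computed, the reaction energy in electronic energy between the minima at the two ends of the path at ωB97M-V/def2-TZVP//B3LYP-D3(BJ)/def2-SVP in the gas phase for the hydrogen member, -9.7 kcal/mol, and that for the hydroxy member, -9.8 kcal/mol, are about the same.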